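Let us start with what is drawn. The reactant is `C[O:4][CH2:6][C:8](C)(N)[CH2:5]O`. C8 is the fully substituted carbon: it carries a methyl group, an amino group, the hydroxymethyl carbon C5 and the methylene C6. C6 in turn bears the methoxy oxygen O4. The product is `C[O:4][C:8](C)(N)[CH2:6][CH2:5]O`. There O4 sits on C8, and C5 sits on C6, so the two groups have traded places across the link between C6 and C8. In terms of bonds, C8-C5 breaks and C6-O4 breaks, while C6-C5 forms and C8-O4 forms. The reacting atoms C8, C5, C6 and O4 make up a ring of four atoms at the transition state.

What would one expect from the drawing alone? The forecaster reasoned that two sigma bonds would have to be partly broken at once in a neutral molecule, and it reasoned that nothing would hold the bridged array together, so the barrier should be costly. The forecaster thought that the amino and methyl groups on C8 would tolerate a loss of electron density there. C8-C5 was therefore expected to change before C6-C5, which should close only once the oxygen had moved across. The forecaster pictured a path that would run in two consecutive stages over one saddle point. It reasoned that breaking and making would be comparably advanced in the bridged structure, so the transition state should be central.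

Now we walk the path. Two conventions go on the board before anything else. On energies: unless something else is named, an energy here is an electronic energy at B3LYP-D3(BJ)/def2-SVP in the gas phase, and a barrier is counted from the minimum at the reactant end of the path. On the bonds: by bond order is meant the Wiberg bond order in the IAO basis, by charge the IAO charge.

We look at the top of the climb, with an eye on all four sides of the ring. There, at 42% of the stretch of the path in which the bonds change the electronic energy at B3LYP-D3(BJ)/def2-SVP in the gas phase is 87.5 kcal/mol above the minimum at the reactant end of the path, with C6-C5 at 2.06 Å (bond order 0.40), C8-O4 at 2.35 Å (0.11), C8-C5 at 2.25 Å (0.25), C6-O4 at 2.06 Å (0.27). For the height of this point we write down an 87.5 kcal/mol barrier in electronic energy above the minimum at the reactant end of the path at B3LYP-D3(BJ)/def2-SVP in the gas phase. Beside it, on the same geometries, stands a 92.1 kcal/mol barrier in electronic energy above the minimum at the reactant end of the path at ωB97M-V/def2-TZVP//B3LYP-D3(BJ)/def2-SVP in the gas phase. As to the height, the blind forecast of 58.0 kcal/mol for the barrier in electronic energy above the minimum at the reactant end of the path at B3LYP-D3(BJ)/def2-SVP in the gas phase was 29.5 kcal/mol too low.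

Where along the bond changes does this saddle point lie? The blind forecast that the transition state would be central holds: judged by how far the bond changes have come, the transition state is central. Breaking, though, has come further there than making, whereas the forecaster expected the two to be comparably advanced.

Next we ask how the two bonds at C8 relate, the one to carbon and the one to oxygen. In the computed path, along the path C8-C5 changes before C8-O4. The oxygen has its own two bonds to compare, and here along the path C8-O4 lags behind C6-O4. For the two bonds of the migrating carbon C5, the blind forecast that C8-C5 would change before C6-C5 along the path has the numbers leaning for it: at the saddle point they put C8-C5 ahead, though not by enough on every measure for a firm call.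

What of the overall form of the path? The forecast that the path would run in two stages does not hold: the path has a single stage.

Finally we move to the product end and look at what the oxygen and C8 are doing there. The calculation finds that at 97% of the stretch of the path in which the bonds change the electronic energy at B3LYP-D3(BJ)/def2-SVP in the gas phase is 23.8 kcal/mol above the minimum at the reactant end of the path, with C6-C5 at 1.53 Å (bond order 0.99), C8-O4 at 1.79 Å (0.71), C8-C5 at 2.53 Å (0.01), C6-O4 at 2.42 Å (0.01). The guess that C6-C5 would close only once the oxygen had moved across does not hold: C6-C5 has closed while C8-O4 is still forming.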